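`CCc1cccc([C:1]#[N+:9][S-:2])c1.Br[C:7]#[CH:6]`

On C1 of the first molecule sits a benzene ring that carries an ethyl group meta to C1. C1 is triple-bonded to N9, which bears a formal positive charge and is joined to S2, which bears a formal negative charge. The second molecule is an alkyne of two carbons: C7 bears a bromine atom and C6 a hydrogen atom. The reaction as drawn is `CCc1cccc([C:1]#[N+:9][S-:2])c1.Br[C:7]#[CH:6]>>CCc1cccc(-[c:1]2[n:9][s:2][c:7](Br)[cH:6]2)c1`.

As drawn, from left to right, this step is a 1,3-dipolar cycloaddition of a nitrile sulfide to an alkyne.

Two bonds form, C1-C6 and S2-C7, and a five-membered ring closes from C1, N9, S2, C7 and C6. In that ring the bromine stays on C7, next to S2, and the aryl group stays on C1, next to N9.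

The saddle point of this step and the minima on both sides were optimised at B3LYP-D3(BJ)/def2-SVP in the gas phase. The two other levels, B3LYP/def2-SVP and B3LYP-D3(BJ)/def2-TZVP, are single points on those structures. How high is the barrier at each level, what reaction energy does each level give, and what separates the single points from the geometry's own level?

Energies are given in electronic energy at B3LYP-D3(BJ)/def2-SVP in the gas phase, unless something else is named, and a barrier is counted from the separated molecules. The saddle point that joins C1 to C6 and S2 to C7 has a barrier in electronic energy above the separated molecules at B3LYP-D3(BJ)/def2-SVP in the gas phase that comes to 8.0 kcal/mol.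

What about B3LYP/def2-SVP? Here the calculation has a barrier in electronic energy above the separated molecules at B3LYP/def2-SVP//B3LYP-D3(BJ)/def2-SVP in the gas phase that comes to 15.0 kcal/mol.

And B3LYP-D3(BJ)/def2-TZVP? The saddle point now has a barrier in electronic energy above the separated molecules at B3LYP-D3(BJ)/def2-TZVP//B3LYP-D3(BJ)/def2-SVP in the gas phase that comes to 9.9 kcal/mol.

Then the other end of the path: where does the closed ring stand against the two starting molecules? The step as drawn ends with a -83.8 kcal/mol reaction energy in electronic energy between the separate, relaxed molecules of the two sides at B3LYP-D3(BJ)/def2-SVP in the gas phase. Next in the same order of levels comes a -76.3 kcal/mol reaction energy in electronic energy between the separate, relaxed molecules of the two sides at B3LYP/def2-SVP//B3LYP-D3(BJ)/def2-SVP in the gas phase. The third entry is a -81.6 kcal/mol reaction energy in electronic energy between the separate, relaxed molecules of the two sides at B3LYP-D3(BJ)/def2-TZVP//B3LYP-D3(BJ)/def2-SVP in the gas phase.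

What separates each single-point barrier from the barrier at the geometry's own level? In electronic energy in the gas phase, the change from B3LYP-D3(BJ)/def2-SVP to B3LYP/def2-SVP//B3LYP-D3(BJ)/def2-SVP raises the barrier, counted from the separated molecules, by 7.0 kcal/mol. For the other single point, in electronic energy in the gas phase, the change from B3LYP-D3(BJ)/def2-SVP to B3LYP-D3(BJ)/def2-TZVP//B3LYP-D3(BJ)/def2-SVP raises the barrier, counted from the separated molecules, by 1.9 kcal/mol.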